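`CC[C:6]#[N+:4][O-:8].COC(=O)[C:5]#[C:3]C(F)(F)F`

An ethyl group sits on C6 of one reactant, and the other reactant has an ester group on C5 and a trifluoromethyl group on C3: `CC[C:6]#[N+:4][O-:8].COC(=O)[C:5]#[C:3]C(F)(F)F>>CC[c:6]1[n:4][o:8][c:3](C(F)(F)F)[c:5]1C(=O)OC`.

As drawn, from left to right, this step is a 1,3-dipolar cycloaddition of a nitrile oxide to an alkyne.

What does each molecule bring to the step? The nitrile oxide `CC[C:6]#[N+:4][O-:8]` is a chain of C6, N4 and O8. A triple bond links C6 to N4, which bears a formal positive charge, and a single bond links N4 to O8, which bears a formal negative charge. The alkyne `COC(=O)[C:5]#[C:3]C(F)(F)F` has C5 and C3 as the two ends of its triple bond. The ester group is bonded to C5 through its carbonyl carbon, and neither alkyne carbon bears hydrogen.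

Which bonds change, and between which atoms? Two bonds form. C6-C5 forms between the nitrile oxide carbon and the alkyne carbon with the ester group. O8-C3 forms between the oxygen and the alkyne carbon with the trifluoromethyl group. C6-N4 and C5-C3, each drawn triple in its reactant, become bonds of a ring. At the saddle point the reacting atoms form a ring of five atoms.

What is new in the product? It has a five-membered ring of C6, N4, O8, C3 and C5, and N4 and O8 carry no formal charge in it.

Electronic energies in the gas phase, barriers from the separated molecules; both levels on geometries from B3LYP-D3(BJ)/def2-SVP.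

This step's barrier reads 4.4 kcal/mol at B3LYP-D3(BJ)/def2-SVP and 7.5 kcal/mol at B3LYP-D3(BJ)/def2-TZVP, a move by +3.1 kcal/mol. Over 138 steps of the class, computed alike, that change has a median of +2.8 kcal/mol; its middle eight tenths run from +2.1 kcal/mol to +3.7 kcal/mol: this step lies inside that span. The barrier at B3LYP-D3(BJ)/def2-TZVP of a next step computed alike is estimated by its barrier at B3LYP-D3(BJ)/def2-SVP with the class's median added, give or take 0.9 kcal/mol: of the steps counted, eight of ten or more bear that out. Taken as it is, this step's barrier at B3LYP-D3(BJ)/def2-SVP misses the one at B3LYP-D3(BJ)/def2-TZVP by 3.1 kcal/mol; the class's median added gives a sum of 7.2 kcal/mol, 0.3 kcal/mol away: within the allowance. This step is one of the 138 steps counted.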